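The bonds to be made and broken are read from the step as drawn: `COC(=O)[C@:4]12[C@@H](C=O)C[C@H:1]([CH:9]=[CH:6]1)[O:3][C:8]2=O>>COC(=O)[C:4]1=[CH:6][CH:9]=[CH:1]C[C@@H]1C=O.O=[C:8]=[O:3]`.

The step drawn here, read from left to right, is a retro-Diels-Alder loss of carbon dioxide from the bicyclic adduct of a 2-pyrone and an alkene.

What is the molecule on the left? It is a bicyclic molecule with three bridges of two atoms each. Its bridgeheads are C4 and C1. One bridge is the carbon-carbon double bond between C6 and C9, with C6 joined to C4 and C9 joined to C1. The second bridge consists of C8, which carries a carbonyl oxygen and is joined to C4, and O3, which is joined to C1. The third consists of a ring carbon bearing the aldehyde group, joined to C4, and a methylene carbon, joined to C1.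

What sits at the reacting atoms? C4 carries the methyl ester group and has no hydrogen. C1, C6 and C9 carry one hydrogen each. C8 has no hydrogen.

What stands on the right? There are two molecules. One is carbon dioxide, made up of C8, O3 and the carbonyl oxygen of C8. The other is a six-membered carbon ring with two double bonds. Its ring atoms are C4, C6, C9, C1, the methylene carbon and the carbon bearing the aldehyde group, and the methyl ester group stands on C4.

Which bonds are gone? C4-C8 breaks and C1-O3 breaks. These are the two links of the C8 and O3 bridge to the bridgeheads.

Which bonds are new? C4-C6 rises to a double bond, and C9-C1 rises to a double bond. C6-C9 drops to a single bond. O3-C8 rises to a double bond, which gives C8 two double bonds to oxygen.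

Each reaction energy is taken between the separate, relaxed molecules of the two sides; one set of geometries, optimised at B3LYP-D3(BJ)/def2-SVP, serves both levels; electronic energies in the gas phase are used throughout.

At M06-2X/def2-TZVP this step's reaction energy is -11.5 kcal/mol; at ωB97M-V/def2-TZVP it is -9.2 kcal/mol: the reaction energy shifts by +2.3 kcal/mol.

Among the 384 steps counted for this class, the median shift is +1.8 kcal/mol, with eight of ten between +1.4 kcal/mol and +2.4 kcal/mol; among those counted, this step lies inside that span.

With a further step of this class in hand, its reaction energy at M06-2X/def2-TZVP plus 1.8 kcal/mol stands for the one at ωB97M-V/def2-TZVP; the margin is 0.6 kcal/mol, that span's farthest reach from its median; what the margin covers is the shift's spread among the counted steps, not the error of either level.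

For this step the rule yields -11.5 kcal/mol plus 1.8 kcal/mol, that is -9.7 kcal/mol; the calculation at ωB97M-V/def2-TZVP has -9.2 kcal/mol; the difference, 0.5 kcal/mol, is inside the margin.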